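`[CH2:9]=[S+:1][O-:2].c1cncc([C:8]#[CH:4])c1`

Two bonds have to be made, C9-C4 and O2-C8, in the reaction `[CH2:9]=[S+:1][O-:2].c1cncc([C:8]#[CH:4])c1>>c1cncc([C:8]2=[CH:4][CH2:9][S:1][O:2]2)c1`. The step drawn here, read from left to right, is a 1,3-dipolar cycloaddition of a sulfine (a thiocarbonyl oxide) to an alkyne.

What are the two partners? The sulfine `[CH2:9]=[S+:1][O-:2]` is a chain of three atoms, C9, S1 and O2. C9 is a methylene end doubly bonded to S1, which bears a positive formal charge, and O2 bears a negative one. The alkyne `[CH:4]#[C:8]c1cccnc1` has its triple bond between C4 and C8. C4 carries one hydrogen. C8 carries a pyridine ring, attached at a ring carbon with one further ring carbon between it and the ring nitrogen.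

What does the product contain? The product `[CH:4]1=[C:8](c2cccnc2)[O:2][S:1][CH2:9]1` has a five-membered ring, closed by the new bonds: C9-C4 joins the methylene end to the alkyne carbon with the hydrogen, and O2-C8 joins the oxygen to the carbon with the pyridine ring.

What becomes of the old bonds? Neither partner loses a bond outright. C9-S1 drops to a single bond, and C4-C8 is a double bond in the product. The formal charges on S1 and O2 are gone from the drawing.

The energies are electronic, in the gas phase; a reaction energy is the difference between the separate, relaxed molecules of the two sides; the geometries come from B3LYP-D3(BJ)/def2-SVP and stay the same at both levels.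

The reaction energy of this step is -66.4 kcal/mol at B3LYP-D3(BJ)/def2-SVP, -53.1 kcal/mol at ωB97M-V/def2-TZVP: the reaction energy shifts by +13.3 kcal/mol.

For this class (679 counted steps), the median shift is +11.6 kcal/mol, with eight of ten between +9.0 kcal/mol and +13.7 kcal/mol; this step is among those counted and lies inside that span.

With a further step of this class in hand, the reaction energy at ωB97M-V/def2-TZVP is estimated as the one at B3LYP-D3(BJ)/def2-SVP plus 11.6 kcal/mol, with a margin of 2.6 kcal/mol (how far that span reaches from its median); the margin is on the shift between the two levels alone, not on how accurate either level is.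

For this step the rule yields -66.4 kcal/mol plus 11.6 kcal/mol, that is -54.8 kcal/mol, against -53.1 kcal/mol at ωB97M-V/def2-TZVP, a gap of 1.7 kcal/mol, inside the margin.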